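I look at the step as drawn: `COC(=O)[C:5]([C:3](C)=[CH2:1])=[CH2:9].FC(F)C[CH:2]=[O:7]>>COC(=O)[C:5]1=[C:3](C)[CH2:1][O:7][C@@H:2](CC(F)F)[CH2:9]1`. The forecaster thought the electronic match would be poor.

The step drawn here, read from left to right, is a hetero-Diels-Alder reaction of a diene with a heterodienophile. Partner A is `[CH2:1]=[C:3](C)[C:5](=[CH2:9])C(=O)OC`, which bears C1, C3, C5 and C9, and partner B is `[O:7]=[CH:2]CC(F)F`, which bears C2 and O7.

I read the drawing before anything else. C1 and C9 are the two methylene ends of the diene. C3 bears a methyl group. C5 bears the ester group. C2 is the carbonyl carbon of the aldehyde, and it carries the difluoroethyl arm. Two bonds form: C9-C2 and C1-O7. C5-C3 rises to a double bond. C9-C5 drops to a single bond. C3-C1 drops to a single bond. C2-O7 drops to a single bond. The product ring has six atoms: C1, C3, C5, C9, C2 and O7. I commit to that reading.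

Now the reasoning from structures alone. The forecaster reasoned that the ester group on C5 would pull electron density out of the diene. It thought the aldehyde carbonyl would be electron-poor as well. The forecaster concluded that neither partner would donate well to the other. It expected no strong charge-transfer help at the transition state. It reasoned that the loss of translational and rotational entropy would inflate the barrier further. It guessed a free energy barrier from these two thoughts.

The lengths came next. The forecaster judged that the carbon-carbon bond would be the more developed event. It reasoned that carbon-carbon bonding at this separation would be stronger than carbon-oxygen bonding. It thought C9 would help as the terminus conjugated with the ester. It expected C1-O7 to stay the longer of the two new contacts. It expected both distances to remain beyond their final lengths yet inside van der Waals contact. It pictured the diene as only partly flattened, and it expected a transition state roughly midway along the path.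

I turn to the calculation. The saddle point lies on the endo path, with the reacting atoms in a ring of six atoms. I take the carbon-carbon contact now. The optimised structure has C9-C2 measuring 1.99 Å at the transition state. The forecast of 2.10 Å for C9-C2 came out 0.11 Å too long, which counts as a hit. I move to the carbon-oxygen contact. Here the structure has C1-O7 measuring 2.11 Å. The forecast of 2.30 Å for C1-O7 came out 0.19 Å too long. I need the end points for scale. The product has C9-C2 measuring 1.54 Å at the product end of the path and C1-O7 measuring 1.41 Å.

Lengths alone leave me short, so I want a measure of bonding. By bond order is meant the Wiberg bond order in the IAO basis, by charge the IAO charge, at B3LYP-D3(BJ)/def2-SVP. The saddle point carries C9-C2 with a bond order of 0.49 at the transition state and C1-O7 with a bond order of 0.32. The bonds of the diene come next. There I find C5-C3 with a bond order of 1.33, C9-C5 with a bond order of 1.37 and C3-C1 with a bond order of 1.49. The carbonyl stands with C2-O7 with a bond order of 1.44. Now the question of progress. C9-C2 has covered 49% of the way to its product bond order, and C1-O7 has covered 33% of the way to its product bond order. On average the two forming bonds stand at 41% of their change in bond order. The structure also has a synchronicity of 0.80 at the transition state. The blind forecast that the transition state would be central holds: the transition state is central.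

I check the frontier orbitals next. The gap from the HOMO of partner A to the LUMO of partner B at B3LYP-D3(BJ)/def2-SVP, 5.6 eV, is smaller than the gap from the HOMO of partner B to the LUMO of partner A at B3LYP-D3(BJ)/def2-SVP, 6.2 eV.

Now the cost. Unless something else is named, an energy here is a free energy (low modes after Grimme, 1 atm) at B3LYP-D3(BJ)/def2-TZVP on geometries from B3LYP-D3(BJ)/def2-SVP in the gas phase and a barrier is counted from the separated molecules. I split the climb at the saddle point into its parts. The electronic distortion energy of partner A at B3LYP-D3(BJ)/def2-SVP in the gas phase, 25.1 kcal/mol, is larger than that of partner B, 15.4 kcal/mol. The 25.1 kcal/mol of electronic energy to distort partner A, the 15.4 kcal/mol of electronic energy to distort partner B and the electronic interaction energy of -26.0 kcal/mol between them add up to the barrier of 14.5 kcal/mol in electronic energy above the separated molecules at B3LYP-D3(BJ)/def2-SVP in the gas phase.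

I want the balance of the whole step. The two sides are separated by a -9.5 kcal/mol reaction energy in free energy (low modes after Grimme, 1 atm) between the separate, relaxed molecules of the two sides at B3LYP-D3(BJ)/def2-TZVP//B3LYP-D3(BJ)/def2-SVP in the gas phase.

The free energy barrier remains. With the saddle point and the minima on both sides kept as optimised at B3LYP-D3(BJ)/def2-SVP, the barrier in free energy (low modes after Grimme, 1 atm) above the separated molecules in the gas phase comes to 31.3 kcal/mol at B3LYP-D3(BJ)/def2-SVP, 34.8 kcal/mol at M06-2X/6-31G(d), 38.6 kcal/mol at ωB97X-D/6-311+G(d,p), 41.0 kcal/mol at ωB97X-D/def2-TZVP and 37.7 kcal/mol at B3LYP-D3(BJ)/def2-TZVP. The blind forecast of 32.0 kcal/mol for the barrier in free energy (low modes after Grimme, 1 atm) above the separated molecules at B3LYP-D3(BJ)/def2-TZVP//B3LYP-D3(BJ)/def2-SVP in the gas phase came out 5.7 kcal/mol too low.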